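What are the shape and the height of the transition state of this step?

The step as drawn is `c1(C2CC[N:6](CCN3CCCCC3)CC2)c2ccc(cc2on1)F.C[CH2:1][Br:3]>>C[CH2:1][N@+:6]1(CCN2CCCCC2)CC[C@H](c2noc3cc(F)ccc32)CC1.[Br-:3]`.

The drawing shows an SN2 attack on an alkyl halide by a tertiary amine.

Comparing the two sides, one bond forms, N6-C1, and one bond breaks, C1-Br3. In the substrate, N6 is the nitrogen of a six-membered ring. Its three carbon neighbours are two ring carbons and the first carbon of a two-carbon chain, and that chain ends at the nitrogen of a second six-membered ring. The ring carbon opposite N6 carries a fused bicyclic group with a fluorine on its benzene ring. C1 is a methylene carbon that bears a methyl group and Br3. In the product, N6 has four carbon neighbours and a formal positive charge, and Br3 is a bromide ion.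

How long are N6-C1 and C1-Br3 in the transition state? The computation yields C1-Br3 at 1.96 Å at the reactant end, and N6-C1 at 1.52 Å at the end of the path. Between these two pictures lies the optimised structure with 1.99 Å for N6-C1 and 2.55 Å for C1-Br3 in the transition structure.

How much bonding do these two distances carry? Here the charges and the Wiberg bond orders stem from GFN2-xTB. The two bonds show a bond order of 0.36 for N6-C1 at the saddle point and a bond order of 0.51 for C1-Br3.

Which partner gives electrons to the other? The substrate has given up charge at the saddle point, and the bromoethane has taken up charge at the saddle point.

What height does this structure have?

Both energies and geometries were produced by OrbMol v2 (a neural network potential).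

On the energy side, the measure is gas-phase electronic energy, from the isolated molecules, unless noted.

The computation yields a barrier of 21.2 kcal/mol for this step. The path started from one starting conformer. The potential approximates ωB97M-V with def2-TZVPD.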